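How high is the barrier here? I turn to the drawing. Here is the step: `COC[C@]1(O)[C@@]2(CC[C:1]1=[O:9])CC(OC)=C(OC)C2=O.[FeH2:5]<-1<-2(<-[P:6](CC[NH:3]2CC[P:8]1(C)C)(C)C)<-[C-]#[O+]>>COC[C@]1(O)[C@@]2(CC[C@@H:1]1[O-:9])CC(OC)=C(OC)C2=O.[FeH+:5]<-1<-2(<-[P:8](CC[NH:3]1CC[P:6]2(C)C)(C)C)<-[C-]#[O+]`. What happens here is the shift of a hydride from a pincer complex of iron to a carbonyl group, as far as the ion pair. I read the metal first. The ligands on Fe5 at the start include carbon monoxide and an amine pincer with two dimethylphosphino arms. Beside them, Fe5 carries the hydrides H5a and H5b, and N3 carries H3. A neural network potential named OrbMol v2 produced both energies and geometries. Now the organic partner. Its ketone carbon C1 carries O9 and sits in a ring. The ring carbon bonded to C1 holds a hydroxyl group and a methoxymethyl group. The next ring carbon is a spiro centre, shared with a second ring that holds methoxy groups on its alkene and a ketone of its own. At the start the two drawn molecules form a single complex. As the drawing has it, C1-H5b forms, and Fe5-H5b breaks. I keep those labels in mind.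

The forecaster had the drawing, the kind of step, the method and a note on the starting form, and no number. The forecaster read H5a and H5b as strong donors, probably trans to each other, each weakening the other's bond to iron, so H5b should leave easily. It judged that the carbon monoxide withdrew some density, but that the phosphino arms and the amine kept the metal electron-rich. The forecaster took C1 as a strained ring ketone, activated by the neighbouring carbon with its hydroxyl group, and pictured that hydroxyl and H3 both reaching O9 in an outer-sphere, bifunctionally assisted transfer. Against this, it reasoned that the adjacent quaternary centres hindered C1 and limited the approach of the ketone. Separating charge in the gas phase looked costly, yet the alkoxide was thought to stay tied to the cation through H3 and the hydroxyl, while the remaining hydride supported the iron at its vacant site. From that it expected a moderately uphill step, with a barrier only modestly above it. The forecaster reasoned that an uphill step suggested a somewhat late saddle point, with H5b well stretched from Fe5 and still some way from C1.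

Now the calculation. OrbMol v2 was fitted to ωB97M-V/def2-TZVPD, and a small network taught at this level on similar steps corrected the electronic energies. The complex was taken as a singlet throughout. Gas-phase electronic energy is meant, measured from the starting minimum. I get a barrier of 7.2 kcal/mol. A single conformer and arrangement of the partners was followed, and a lower one is not ruled out. On the barrier the forecaster offered 12.0 kcal/mol, which is 4.8 kcal/mol too high. That answers my first question. Next I want the energy of the whole step. The second minimum sits 1.9 kcal/mol below the first. I also note a barrier that comes to 9.1 kcal/mol for the way back. On end minus start the forecaster named 7.0 kcal/mol, which is 8.9 kcal/mol too high. The electronic energies include no zero-point energy, while a hydrogen moves in this step.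

Now the geometry. I take the transferring hydrogen first. At the top of the barrier C1-H5b comes to 1.75 Å. The guess for C1-H5b at the saddle, 1.55 Å, proved 0.20 Å too short. At the top of the barrier Fe5-H5b measures 1.62 Å. For Fe5-H5b in the transition state the guess came to 1.73 Å, 0.11 Å too long. Then I look at the amine proton. At the top of the barrier O9···H3 is 2.13 Å, and at the top of the barrier N3-H3 measures 1.02 Å. The ketone and the iron come next. O9-C1 is 1.24 Å at the top of the barrier. Fe5-H5a stands at 1.56 Å at the top of the barrier. Fe5-P8 measures 2.17 Å at the top of the barrier, and at the top of the barrier Fe5-P6 is 2.18 Å. Last, I read the final form. At the end H3 is still on N3 and holds O9, and the two ions lie together as a pair. At the end H5b still bridges to Fe5, though the drawing shows no bond. Bond lengths at the start and the end are left out, as too few were checked. Just this step of the cycle was calculated.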